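`CN(C)[C@H]1CS[C@H]([C:1](C)=[O:2])SC1.[FeH2:6]<-1<-2(<-[P:8](CC[NH:5]2CC[P]1(C)C)(C)C)<-[C-]#[O+]`

I begin with the groups next to the metal, and here the metal is Fe6. I write out the step: `CN(C)[C@H]1CS[C@H]([C:1](C)=[O:2])SC1.[FeH2:6]<-1<-2(<-[P:8](CC[NH:5]2CC[P]1(C)C)(C)C)<-[C-]#[O+]>>CN(C)[C@H]1CS[C@H]([C@@H:1](C)[O-:2])SC1.[FeH+:6]<-1<-2(<-[P:8](C)(C)CC[NH:5]2CC[P]1(C)C)<-[C-]#[O+]`. In the starting complex Fe6 carries carbon monoxide and an amine pincer with two dimethylphosphino arms. H6a and H6b also sit on Fe6, and H5 sits on N5. Fe6, N5 and P8 form a five-membered ring with two carbons. The partner is a ketone. C1 carries O2 and a methyl group, and it sits on a six-membered ring with two sulfurs and a dimethylamino group. The change drawn is a hydride transfer from iron to a carbonyl carbon, which gives an ion pair. As drawn, C1-H6a forms, and Fe6-H6a breaks. In the end drawing C1 carries the former H6a, O2 carries the negative charge, Fe6 carries the positive charge, and H6b stays on Fe6. Both geometries and energies rest on a neural network potential, OrbMol v2. Now I list what the drawing leaves open. Which spin state do I take? How do the partners lie at the start? How far has H6a travelled at the transition state? Does H6a leave Fe6 entirely? Where does H5 finish? What does the step cost, and where does it end? The complex was taken as a singlet throughout. At the start the two drawn molecules form a single complex. Bond lengths at the start and the end are left out, as too few were checked. I turn to the middle point. C1-H6a is 1.64 Å at the saddle point, and at the transition state Fe6-H6a stands at 1.66 Å. At the transition state O2-C1 stands at 1.25 Å, and at the saddle point O2···H5 measures 1.73 Å. N5-H5 is 1.03 Å at the transition state, and Fe6-H6b is 1.54 Å at the saddle. At the transition state Fe6-N5 measures 2.06 Å, and Fe6-P8 is 2.19 Å at the transition state. I move on to the last point. It is not drawn, but at the end H6a is still held by Fe6 as well. At the end H5 is still on N5 and holds O2, and the two ions lie together as a pair. OrbMol v2 approximates ωB97M-V/def2-TZVPD, and a small network taught at this level on similar steps corrected its electronic energies. Zero-point energy is left out of the electronic energies, and a hydrogen moves in this step. Gas-phase electronic energy is meant, measured from the starting minimum. I read off a 7.6 kcal/mol barrier. Just one starting conformer and arrangement of the partners was followed. The step ends 2.4 kcal/mol above its start, and I note a return barrier of 5.2 kcal/mol. This is one step of the cycle, from a complex taken as formed.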